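On the left stands `CCC[N+:3](=[CH2:4])[C-:7](C(C)=O)[C:1](C)=[O:9]`. N3 carries a propyl group, a formal positive charge and a double bond to the methylene carbon C4. C7, also bonded to N3, carries a formal negative charge and two acetyl groups. One of these acetyl groups has the carbonyl carbon C1 with its oxygen O9. On the right stands `CCC[N:3]1[CH2:4][O:9][C:1](C)=[C:7]1C(C)=O`, with the propyl group still on N3 and the other acetyl group still on C7.

As drawn, from left to right, this step is a ring closure of an acyl azomethine ylide to a 4-oxazoline.

Which bonds have to change? The product as drawn holds a five-membered ring. The one new bond is C4-O9, and no bond breaks as drawn. N3-C4 drops to a single bond, C1-O9 drops to a single bond, and C7-C1 rises to a double bond.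

For what comes next, the charges are IAO charges and the bond orders are of Wiberg's kind, in the IAO basis, at B3LYP-D3(BJ)/def2-SVP.

How far has the new bond come at the saddle point, and what has happened to its neighbours? The new bond passes through a C4-O9 distance of 2.04 Å at the transition state on its way to a C4-O9 distance of 1.45 Å at the product end of the path. In the calculation it has a bond order of 0.36 for C4-O9 at the transition state, and C4-O9 has covered 32% of the way to its product bond order. Elsewhere in the ring the optimised structure has a bond order of 1.31 for C7-C1, a bond order of 1.46 for N3-C4 and a bond order of 1.46 for C1-O9. The saddle point is s-cis: the non-reacting carbonyl group on C7 has its oxygen on the same side of its bond to C7 as the forming double bond C7-C1.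

What happens to the charge at the two ends of the new bond? The oxygen end shows -0.49 e on O9 at the reactant end of the path and then -0.44 e on O9 at the transition state. The carbon end shows -0.09 e on C4 at the reactant end of the path and then -0.02 e on C4 at the transition state.

Where between reactant and product does this point lie? The transition state is early, and along the path the bonds change in one stage.

How high is the climb to it? Barriers are counted from the reactant at its lowest located minimum; unless something else is named they are given in free energy (harmonic, 1 atm), in the gas phase, at ωB97M-V/def2-TZVP//B3LYP-D3(BJ)/def2-SVP. In the calculation, the barrier in free energy (harmonic, 1 atm) above the reactant at its lowest located minimum in the gas phase, always with the saddle point and the minima on both sides as optimised at B3LYP-D3(BJ)/def2-SVP, comes to 2.1 kcal/mol at B3LYP-D3(BJ)/def2-SVP, 3.9 kcal/mol at M06-2X/6-311+G(d,p), 3.7 kcal/mol at M06-2X/def2-TZVP, 1.3 kcal/mol at PBE0-D3(BJ)/def2-TZVP and 1.7 kcal/mol at ωB97M-V/def2-TZVP.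

Where does the step end? The ring closure comes out with a reaction energy in free energy (harmonic, 1 atm) between the separate, relaxed molecules of the two sides at ωB97M-V/def2-TZVP//B3LYP-D3(BJ)/def2-SVP in the gas phase that comes to -15.0 kcal/mol.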